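`[H]/N=[C:7](\OC)[C:1](=[O:6])[NH:9]N`

What happens to the bonds when this molecule gives off carbon monoxide, and how high is the barrier of that step?

Begin with what sits at the reacting atoms in the drawing, where C7 carries a methoxy group and an imine nitrogen and is bonded to the carbonyl carbon C1, whose other neighbour N9 carries one hydrogen and an amino group: `[H]/N=[C:7](\OC)[C:1](=[O:6])[NH:9]N>>[O+:6]#[C-:1].[H]/N=[C:7](\OC)[NH:9]N`. The steps classed with this one are steps that start from one molecule, taken from a public data set and computed anew; they share one pattern of bonds with it: a carbon-nitrogen bond forms, a carbon-carbon bond breaks, a carbon-nitrogen bond breaks and a carbon-oxygen double bond becomes a triple bond. Of a structure only the changing bonds, and which of them have an atom in common, decide on membership; 10 non-hydrogen atoms is the largest member's size.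

The reactant `[H]/N=[C:7](\OC)[C:1](=[O:6])[NH:9]N` is an open chain in which C1 links C7 to N9, with O6 as its double-bonded oxygen. C1 is lost from this chain: C1-C7 breaks and N9-C1 breaks, and C1 is left with O6 as its one partner. C1-O6 rises to a triple bond, and that pair of atoms is carbon monoxide, `[C-:1]#[O+:6]`, drawn with a negative formal charge on C1 and a positive one on O6. The loss of C1 leaves C7 and N9 each short of a partner, and N9-C7 forms as the new bond between them. At the saddle point three of the four reacting atoms form a ring, and the fourth lies outside it. In the second product, `[H]/N=[C:7](/[NH:9]N)OC`, C7 now bears N9 directly, and N9 bears C7.

In this class one molecule passes through the saddle point; its barriers here are measured from the minimum at the reactant end of the path, at B3LYP-D3(BJ)/def2-SVP, on that level's own geometries and harmonic frequencies, the gas ideal at 1 atm, 298.15 K. A free energy of activation holds more than the electronic barrier: the changes in zero-point energy and thermal enthalpy, and the entropy change times minus the temperature. -3.2 kcal/mol: that is the correction of this step, whose barrier is 89.9 kcal/mol in electronic energy and 86.7 kcal/mol in free energy. The class is counted over 61 steps: their median correction is -2.4 kcal/mol, and four in five of them fall between -3.4 kcal/mol and -1.4 kcal/mol; the step told here lies inside that range. On a further step of the class take 2.4 kcal/mol off the electronic barrier and keep a margin of 1.0 kcal/mol: that held in at least four of five counted steps. On this step the rule predicts 87.5 kcal/mol, the calculation finds 86.7 kcal/mol, 0.8 kcal/mol away, inside the margin.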